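Groups at the reacting atoms, straight off the drawing `C=C[N:7]=[N+:8]=[N-:3].FC(F)(F)[C:5]#[C:9]C(F)(F)F>>C=C[n:7]1[n:8][n:3][c:9](C(F)(F)F)[c:5]1C(F)(F)F`: a vinyl group sits on N7, and a trifluoromethyl group sits on each of C5 and C9. As drawn, from left to right, this step is a 1,3-dipolar cycloaddition of an azide to an alkyne. The azide is a chain of three nitrogens. N7 is one end of it, bonded to the vinyl carbon; N8 is the middle atom and carries the formal plus charge; N3 is the bare terminal atom and carries the formal minus charge. The alkyne has its triple bond between C5 and C9, with no hydrogen on either carbon, and the molecule reads identically from either end. Two bonds form: N7-C5 and N3-C9. Each joins an end of the nitrogen chain to a carbon of the triple bond, and N8 takes on no new partner. Exchanging the labels C5 and C9 gives an identical product drawing. The product is a five-membered ring of three nitrogens and two carbons, and it is drawn with no formal charges. C5-C9, the triple bond of the alkyne, is a ring bond in the product. N7, C5 and C9 are consecutive ring atoms, so the vinyl group and the two trifluoromethyl groups stand on neighbouring positions. The structures are the gas-phase ones throughout, and a solvent model is laid on them in single-point calculations; each barrier stands above the separated molecules; one level serves throughout, B3LYP-D3(BJ)/def2-SVP, and the energies are electronic. For this step the calculation gives a barrier of 8.5 kcal/mol in the gas phase and of 8.9 kcal/mol in a conductor-like polarizable continuum model of toluene; the shift with the change of medium is +0.4 kcal/mol. With 486 steps of this class counted, eight of ten shifts lie from +0.6 kcal/mol to +1.7 kcal/mol, around a median of +1.1 kcal/mol; this step belongs to those counted and lies below that span. Should a further step of the class come up, add 1.1 kcal/mol to the value in the gas phase, and the result estimates that step's barrier in the conductor-like model of toluene; the margin that goes with the estimate is 0.6 kcal/mol, the span's greatest distance from the median; the margin tells how well the one medium's barrier can stand in for the other's, nothing on the continuum model's accuracy; the margin of this class is larger than half of its median shift (0.6 kcal/mol against 1.1 kcal/mol): in eight of ten counted steps the barrier shifts the same way, by +0.6 kcal/mol at one end and +1.7 kcal/mol at the other. Carried out on this step, the rule gives 8.5 kcal/mol plus 1.1 kcal/mol, that is 9.6 kcal/mol, and the calculation in the conductor-like model of toluene has 8.9 kcal/mol, a distance of 0.7 kcal/mol, outside the margin; the barrier in the gas phase, left as it is, lies 0.4 kcal/mol from the value computed in the conductor-like model of toluene: nearer than the rule's estimate.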